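How high is the barrier for this hydride transfer? Here is the step: `[RhH2+:5]<-1<-2(<-[P:1](C)(C)CC[P:4]1(C)C)(<-[OH]C)<-[CH2:6]=[CH:3]2[C@@H](O)c1cc(O)c(cc1)OCc1ccccc1>>[RhH+:5]<-1([C@H:3]([C@@H](O)c2ccc(OCc3ccccc3)c(c2)O)[CH3:6])(<-[OH]C)<-[P:4](CC[P:1]1(C)C)(C)C`

As drawn, the step is an insertion of an alkene into one rhodium-hydrogen bond of a cationic dihydride. On Rh5 sit a pair of hydrogens, one of them H5, and the alkene C3-C6, held side-on; C3 carries the carbinol carbon with its hydroxyl and an aryl ring, and that ring bears a second hydroxyl and a benzyloxy group. A neural network potential named OrbMol v2 yielded structures and energies. The ligands on Rh5 at the start include bis(dimethylphosphino)ethane and methanol. The system is a singly charged cation, computed without a counterion. At the start the alkene is already lined up with the bond from Rh5 to H5; forms with the ligands rearranged were not examined. C6-H5 forms, and Rh5-H5 and Rh5-C6 pass into an agostic contact.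

The forecaster had the structures, the kind of step and a remark on the starting form, and no number. It took the metal for a trivalent, electron-poor cation gripping its hydrides tightly, with a weakly back-bonded, already polarised alkene, and it judged that the strongly donating chelate primed H5 to move. Seeing little reorganisation ahead, it pictured a four-centre slip, with H5 passing to C6 while C3 tightened onto Rh5. That put the metal on the substituted carbon beside the carbinol carbon, and it charged a cost for this crowding and for the electron-withdrawing hydroxyl, though the methyl groups on phosphorus left some room. It treated methanol as a spectator that might lengthen a little as the alkyl formed. It thought the new methyl group would keep a contact with the metal, making the path smooth and exothermic and the saddle early to intermediate. Finally it reckoned on a small barrier, above that of an unhindered alkene, and only a modest stretch of the bond from the metal to H5 at the saddle.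

The lengths come first, in the order of the path. In the first minimum Rh5-H5 is 1.59 Å, at the transition state 1.63 Å, in the second minimum 1.88 Å. The guess of 1.66 Å for Rh5-H5 in the transition state lay 0.03 Å too long. At the saddle point Rh5-C6 comes to 2.25 Å; it is 2.26 Å in the first minimum and 2.34 Å in the second minimum. C6-H5 is 1.18 Å in the second minimum. The saddle-point length of C6-H5 is left out, as the method fixes it less well. C3-C6 is 1.37 Å in the first minimum, 1.42 Å in the transition structure and 1.49 Å in the second minimum. Rh5-C3 moves from 2.14 Å at the saddle to 2.06 Å in the second minimum. At the saddle point the angle Rh5-H5-C6 comes to about 90°; it is 69° in the first minimum and 97° in the second minimum. In the first minimum Rh5-P4 is 2.37 Å, at the transition state 2.32 Å, in the second minimum 2.23 Å, and Rh5-P1 goes from 2.26 Å through 2.31 Å at the saddle point to 2.37 Å. At the end H5 and C6 are held by Rh5 in an agostic contact that is not drawn.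

OrbMol v2 aims to copy ωB97M-V/def2-TZVPD; a small network taught at this level on similar steps corrected its electronic energies. Now for the energies, which answer the opening question. Barriers count from the starting form, in gas-phase electronic energy. The step needs a climb of 5.0 kcal/mol to the saddle point. One starting conformer lies behind the barrier. For the barrier the forecast stood at 7.0 kcal/mol, 2.0 kcal/mol too high. The end lies at -0.6 kcal/mol against the start, which counts as level. Zero-point energy is not part of the electronic energies, while a hydrogen moves in this step.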